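`C[C@H]1CC=C[C@H:5]1[OH:1]`

The bonds to be made and broken, H1-H5, C5-H5 and O1-H1, and the bond that changes its order, C5-O1, belong to the reaction `C[C@H]1CC=C[C@H:5]1[OH:1]>>C[C@H]1CC=C[C:5]1=[O:1].[H][H]`. The steps classed with this one are steps that start from one molecule, taken from two public data sets and computed anew; they share one pattern of bonds with it: a hydrogen-hydrogen bond forms, a carbon-hydrogen bond breaks, a hydrogen-oxygen bond breaks and a carbon-oxygen single bond becomes a double bond. The class takes in which changing bonds share an atom and leaves out all else in a structure; in size the members go up to 9 non-hydrogen atoms. The reactant is a single molecule, a five-membered carbocycle with one ring double bond, and O1 is the oxygen of a secondary allylic alcohol. C5 is a ring carbon drawn as a stereocentre; it bears H5 and O1, and O1 bears H1. One ring neighbour of C5 is a carbon of the ring double bond. The other ring neighbour of C5 carries a methyl group and one hydrogen, and a methylene carbon links that carbon to the other end of the double bond. The two departing hydrogens stand on adjacent atoms, H5 on carbon and H1 on oxygen. H1-H5 forms between them, while C5-H5 breaks and O1-H1 breaks in the same step. C5-O1 rises to a double bond. At the saddle point, C5, O1, H1 and H5 make up a ring of four reacting atoms. The organic product is a conjugated cyclic enone: C5 is now a carbonyl carbon bonded directly to the ring double bond, and it is a stereocentre no longer. H1 and H5 leave as molecular hydrogen. On geometries from B3LYP-D3(BJ)/def2-SVP throughout: electronic energies in the gas phase, with barriers from the minimum at the reactant end of the path. The barrier of this step: 85.5 kcal/mol at M06-2X/def2-TZVP; 83.8 kcal/mol at ωB97M-V/def2-TZVP; the move, -1.7 kcal/mol. That move has a median of -1.8 kcal/mol in its class (106 steps computed alike) and runs from -2.7 kcal/mol to -1.4 kcal/mol in eight of ten: this step lies inside that span. What to allow for on a next step of this class computed alike: 0.9 kcal/mol around the barrier at M06-2X/def2-TZVP with the class's median added, as in eight of ten or more of these steps. If nothing is added, this step's barrier at M06-2X/def2-TZVP is 1.7 kcal/mol off the one at ωB97M-V/def2-TZVP; the sum with the median, 83.7 kcal/mol, is 0.1 kcal/mol off, within the allowance. This step belongs to the 106 steps counted.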